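The forecaster could see the structures of this step and which bonds change. It could see no number of any calculation. The step as drawn: `O=C1O[C:7](CC(=C1Sc1ccccc1Cl)O)[c:4]1ccccc1.C(#N)[CH:6]=[CH2:9]>>S(c1ccccc1Cl)C1=C(C[C@:7]([CH2:9][CH:6]C#N)([c:4]2ccccc2)OC1=O)O`. In kind, the step is an addition of a carbon radical to an alkene that carries an acceptor group. In the drawing, the ring carbon C7 of the substrate is a radical centre and carries the phenyl group. C7-C9 is the one new bond, and it joins C7 to the terminal methylene carbon of the acrylonitrile. The C9-C6 double bond turns into a single bond.

What has to be known? Two things: how high the barrier stands, and how long C7-C9 is at the saddle point. With only the drawing to go on, what could be argued?

The forecaster reasoned that the phenyl group would delocalise the spin on C7. It thought that the ring oxygen would add some further stabilisation. The forecaster argued that this delocalisation would be partly given up at the saddle point. That loss should raise the barrier compared with a simple alkyl radical. Pyramidalising C7 was thought to add a further cost. The forecaster expected some help from polar charge transfer toward the alkene with its cyano group. It reasoned that attack at the terminal carbon should keep the cost manageable. The forecaster assumed that the partners would gain stabilisation from their mutual contact. Only part of that gain should remain at the transition state, so the barrier should be higher for this reason too. For so stabilised a radical, the forecaster expected a transition state somewhat later than for a reactive alkyl radical. The forming bond should still be long there.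

Can these arguments stand without numbers? Before any energy, the terms need fixing: barriers count from the two partners' complex, in gas-phase electronic energy. The source of both energies and geometries is OrbMol v2, a neural network potential.

How high is the climb? The computation gives a barrier of 10.6 kcal/mol. The blind guess of 13.0 kcal/mol for the barrier was 2.4 kcal/mol too high. What does the step release? It carries a -11.0 kcal/mol reaction energy, between the two end minima. Only one starting conformer and arrangement of the partners was followed.

Now the geometry, one bond at a time. What happens to the alkene bond? The optimised structures have C9-C6 at 1.33 Å at the path's start, C9-C6 measuring 1.37 Å at the transition state and C9-C6 measuring 1.49 Å at the product end. Does the link between the radical centre and the phenyl ring respond? The computed values are C7-C4 measuring 1.41 Å in the path's first minimum, C7-C4 measuring 1.46 Å at the saddle point and C7-C4 measuring 1.52 Å at the product end.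

What remains is the new bond. The product has C7-C9 measuring 1.56 Å at the product end. The transition state has C7-C9 at 2.17 Å in the transition structure. The forecast of 2.27 Å for C7-C9 lay 0.10 Å too long. The potential mimics ωB97M-V/def2-TZVPD.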